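In `C/[CH:8]=[CH:5]/[CH2:11][O:3][c:2]1[cH:1][cH:4][c:9](-c2ncco2)[cH:6][cH:10]1>>C[C@H:8]([CH:5]=[CH2:11])[C@H:1]1[C:2](=[O:3])[CH:10]=[CH:6][C:9](c2ncco2)=[CH:4]1`, the bond C1-C8 has to be made and the bond O3-C11 has to be broken. The step drawn here, read from left to right, is a Claisen-type [3,3]-sigmatropic rearrangement of an allyl vinyl or allyl aryl ether, sulfide or amine. In the reactant, O3 stands between the ring carbon C2 and the methylene carbon C11. C11 is joined to C5, which is double-bonded to C8, the carbon with the methyl group. C1 is a ring carbon next to C2 and bears a hydrogen. The oxazole ring stands on C9, opposite C2 in the six-membered ring.

The drawn product demands a new set of double bonds. C2-O3 rises to a double bond, and so does C11-C5, while C5-C8 drops to a single bond. In the six-membered ring, C1-C2 and C1-C4 drop to single bonds, and C4-C9 and C6-C10 gain double-bond character. C1 then carries a hydrogen and the new side chain, and C2 is a ketone carbon.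

The saddle point and the minima on both sides were optimised at B3LYP-D3(BJ)/def2-SVP; every other level below is a single point on those geometries. At the saddle point, the six atoms C1, C2, O3, C11, C5 and C8 form a ring, and they lie roughly as in the chair form of cyclohexane. How high does this saddle point lie above the reactant, and how far does that number differ from level to level? What energy separates reactant and product at each level?

The setting, unless another is named: electronic energy, B3LYP-D3(BJ)/def2-SVP, the gas phase, with a barrier measured from the reactant at its lowest located minimum. The calculation gives a 34.3 kcal/mol barrier above the reactant at its lowest located minimum, in electronic energy at B3LYP-D3(BJ)/def2-SVP in the gas phase. A single point on these structures yields a 42.5 kcal/mol barrier above the reactant at its lowest located minimum, in electronic energy at M06-2X/6-31G(d)//B3LYP-D3(BJ)/def2-SVP in the gas phase. The second single point yields a 38.3 kcal/mol barrier above the reactant at its lowest located minimum, in electronic energy at ωB97X-D/6-311+G(d,p)//B3LYP-D3(BJ)/def2-SVP in the gas phase.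

Now the two ends of the path. The step carries a reaction energy of 14.2 kcal/mol between the reactant and the product, each at its lowest located minimum, in electronic energy at B3LYP-D3(BJ)/def2-SVP in the gas phase. The first single point puts the two ends at a reaction energy of 15.4 kcal/mol between the reactant and the product, each at its lowest located minimum, in electronic energy at M06-2X/6-31G(d)//B3LYP-D3(BJ)/def2-SVP in the gas phase. The second puts them at a reaction energy of 9.8 kcal/mol between the reactant and the product, each at its lowest located minimum, in electronic energy at ωB97X-D/6-311+G(d,p)//B3LYP-D3(BJ)/def2-SVP in the gas phase.

What remains is the size of each shift in the barrier. From B3LYP-D3(BJ)/def2-SVP to M06-2X/6-31G(d)//B3LYP-D3(BJ)/def2-SVP the barrier, counted from the reactant at its lowest located minimum, rises by 8.2 kcal/mol; both barriers are in electronic energy in the gas phase. For the second single point, from B3LYP-D3(BJ)/def2-SVP to ωB97X-D/6-311+G(d,p)//B3LYP-D3(BJ)/def2-SVP the barrier, counted from the reactant at its lowest located minimum, rises by 4.0 kcal/mol; both barriers are in electronic energy in the gas phase.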